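Bonds to make and break, read off `COc1ccc([C@:2]2([N+:5](=[O:8])[O-:3])CC[CH2:7]2)cc1>>COc1ccc([C:2]2=[CH:7]CC2)cc1.[N:5](=[O:8])[OH:3]`: H7-O3 forms, H7-C7 breaks, C2-N5 breaks. The step drawn here, read from left to right, is a five-centre loss of nitrous acid from a nitroalkane. Left side, one molecule: a cyclobutane, a four-membered carbon ring, in which C2 bears both a nitro group and a para-methoxyphenyl ring. Right side, two molecules: a cyclobutene carrying the para-methoxyphenyl ring on C2, and nitrous acid. O3 is the nitro oxygen drawn with the formal negative charge on the left, and N5 is drawn with the formal positive charge there. On the right nitrous acid has no formal charges, with the former H7 on O3 as its hydroxyl hydrogen. The carbon that gives up H7 is C7, a ring methylene carbon directly bonded to C2: C7 bears two hydrogens on the left, H7 among them, and one on the right. C2 is the ring atom that gives up the nitrogen. C7-C2 rises to a double bond, the one double bond of the four-membered ring on the right, and it ends at the carbon bearing the benzene ring. Traced by label, the reacting atoms run O3, N5, C2, C7, H7 as a chain, with H7 and O3 at its two ends. Both reaction energies are taken between the separate, relaxed molecules of the two sides, the reactant side's energy being taken off the product side's; throughout this class one molecule becomes two; energies, geometries and harmonic frequencies alike come from B3LYP-D3(BJ)/def2-SVP, gas phase; each species counts as an ideal gas at 1 atm, 298.15 K. For this step the calculation gives a reaction energy of 26.0 kcal/mol in electronic energy and of 10.3 kcal/mol in free energy: its correction is -15.7 kcal/mol. By itself the entropy term is -12.6 kcal/mol: each of the two products has translation and rotation of its own, where the one reactant had a single share; the rest of the correction, -3.1 kcal/mol, is zero-point energy and thermal enthalpy. Leaving the class aside and counting all 8,144 computed steps in which one molecule becomes two, none larger than 24 non-hydrogen atoms, the corrections have their median at -15.1 kcal/mol; -17.1 kcal/mol to -13.3 kcal/mol holds four in five; for a similar step of a class not counted here: take 15.1 kcal/mol off its electronic reaction energy; margin 2.0 kcal/mol. The margin is too narrow for some kinds of splitting, though, which take off about 18 kcal/mol. For the 66 steps counted in this class alone the correction has a median of -16.3 kcal/mol and spans -17.2 kcal/mol to -15.7 kcal/mol in four cases of five; the step told here stands at the upper end of that range. The finer rule puts the reaction energy in free energy of a further step of the class at its electronic reaction energy less 16.3 kcal/mol, margin 0.9 kcal/mol, as far as that range reaches from the median; what the margin covers is the correction's spread, not the error of a reaction energy. For this step the coarser estimate is 10.9 kcal/mol, the computed value 10.3 kcal/mol: 0.6 kcal/mol away, inside the coarser rule's margin of 2.0 kcal/mol. With the class's median instead, 26.0 kcal/mol less 16.3 kcal/mol makes 9.7 kcal/mol, 0.6 kcal/mol away from the computed 10.3 kcal/mol, inside the class's margin of 0.9 kcal/mol; of the two rules neither lands nearer.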